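`CC[CH:7]=[C:9]=O.CCC=[C:4]=[O:3]`

An ethyl group sits on C7, the end carbon of one ketene, and C7 is doubly bonded to C9, which bears the carbonyl oxygen. In the other ketene a second ethyl group sits on the carbon next to C4, and C4 is doubly bonded to O3. As drawn, the two molecules react as `CC[CH:7]=[C:9]=O.CCC=[C:4]=[O:3]>>CC/C=[C:4]1\[C@H:7](CC)[C:9](=O)[O:3]1`. As drawn, from left to right, this step is a [2+2] cycloaddition of two ketenes to a 4-alkylidene beta-lactone (the diketene type). Two bonds form, C7-C4 and C9-O3, while C7-C9 and C4-O3 each drop to a single bond. The ring of the product has four members, one of them oxygen; one ethyl group stays on a ring carbon and the other on an exocyclic alkene.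

The forecaster pictured the two ketenes meeting crossed, with C7 attacking C4. The forecaster reasoned that the ethyl groups would help this attack and would also hinder the approach. The forecaster expected these two effects to cancel roughly. For the energy of the whole change, the forecaster reasoned that the new sigma bonds and the lactone carbonyl would outweigh the cost of the four-membered ring. The forecaster assumed ketenes to be high-energy compounds and expected the product to lie below the separated pair.

What follows is electronic energy at ωB97M-V/def2-TZVP on geometries from B3LYP-D3(BJ)/def2-SVP in the gas phase wherever nothing else is named, with each barrier counted from the separated molecules. The first question is how high the saddle point stands. The calculation arrives at a barrier in electronic energy above the separated molecules at ωB97M-V/def2-TZVP//B3LYP-D3(BJ)/def2-SVP in the gas phase that comes to 21.0 kcal/mol. On the height of this barrier, the blind forecast of 22.0 kcal/mol for the barrier in electronic energy above the separated molecules at ωB97M-V/def2-TZVP//B3LYP-D3(BJ)/def2-SVP in the gas phase came out 1.0 kcal/mol too high, which counts as a hit.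

A barrier depends on where its count begins. Two partners can meet and stay together before they react, and the count can begin there. That count comes out as a barrier in electronic energy above the complex of the two partners at ωB97M-V/def2-TZVP//B3LYP-D3(BJ)/def2-SVP in the gas phase that comes to 24.2 kcal/mol. The gap between the two starting points can also be read at the level of the geometries. Counted from the complex of the two partners the barrier in electronic energy at B3LYP-D3(BJ)/def2-SVP in the gas phase is 5.0 kcal/mol higher than counted from the separated molecules. One caution: in a basis of this size each partner borrows the other's basis functions once the two are close, which lowers the complex and the transition state by a few kcal/mol against the separated molecules (basis-set superposition).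

The next thing to vary is the level of theory, with the structures kept. Keeping the structures of the saddle point and of the minima on both sides as B3LYP-D3(BJ)/def2-SVP gave them, the barrier in electronic energy above the separated molecules in the gas phase is 18.9 kcal/mol at B3LYP-D3(BJ)/def2-SVP, 21.8 kcal/mol at M06-2X/6-311+G(d,p), 20.1 kcal/mol at M06-2X/6-31G(d) and 21.0 kcal/mol at ωB97M-V/def2-TZVP. Set against the geometry's own level, going from B3LYP-D3(BJ)/def2-SVP to M06-2X/6-31G(d)//B3LYP-D3(BJ)/def2-SVP, in electronic energy in the gas phase, raises the barrier, counted from the separated molecules, by 1.2 kcal/mol. In the same comparison, going from B3LYP-D3(BJ)/def2-SVP to M06-2X/6-311+G(d,p)//B3LYP-D3(BJ)/def2-SVP, in electronic energy in the gas phase, raises the barrier, counted from the separated molecules, by 3.0 kcal/mol.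

The step ends at the beta-lactone `CC/C=C1/OC(=O)[C@H]1CC`. Its formation comes with a reaction energy of -32.3 kcal/mol in electronic energy between the separate, relaxed molecules of the two sides at ωB97M-V/def2-TZVP//B3LYP-D3(BJ)/def2-SVP in the gas phase. The blind forecast of -27.0 kcal/mol for the reaction energy in electronic energy between the separate, relaxed molecules of the two sides at ωB97M-V/def2-TZVP//B3LYP-D3(BJ)/def2-SVP in the gas phase came out 5.3 kcal/mol too high. The path itself closes with a reaction energy of -28.7 kcal/mol in electronic energy between the minima at the two ends of the path at ωB97M-V/def2-TZVP//B3LYP-D3(BJ)/def2-SVP in the gas phase. Beside it stands a reaction energy of -26.7 kcal/mol in electronic energy between the minima at the two ends of the path at B3LYP-D3(BJ)/def2-SVP in the gas phase.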